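`FC(F)(F)[C:7]1=[C:3](C(F)(F)F)[C@@:6]2(C3CC3)O[C@@H:2]1[CH:8]=[CH:1]2>>FC(F)(F)[C:7]#[C:3]C(F)(F)F.C1CC1[c:6]1o[cH:2][cH:8][cH:1]1`

`FC(F)(F)[C:7]1=[C:3](C(F)(F)F)[C@@H:6]2O[C@H:2]1[CH:8]=[CH:1]2>>FC(F)(F)[C:7]#[C:3]C(F)(F)F.o1[cH:6][cH:1][cH:8][cH:2]1`

The two reactions drawn here belong to one class: read from left to right, each is a retro-Diels-Alder loss of an alkyne from a 7-oxanorbornadiene to a furan.

Both the cyclopropyl member and the hydrogen member start from the same bridged skeleton, with C6 and C2 as its two bridgehead carbons. Three bridges join those carbons: a single oxygen, the C1-C8 double bond, and the C7-C3 double bond, with a trifluoromethyl group on each of C7 and C3. On the bench drawing, the bond changes are the same for both members. Two bonds break, C6-C3 and C2-C7, and that releases the C3 and C7 bridge as the alkyne. C7-C3 is drawn double in the reactant and triple in the alkyne, which has a trifluoromethyl group at each end. No new bond appears between atoms that started apart. In the ring left behind, C1-C8 drops to a single bond, and C6-C1 and C8-C2 each rise to a double bond. The oxygen stays bonded to C6 and C2, and the ring left behind is a furan, a five-membered ring of four carbons and one oxygen.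

The one group that changes sits on C6. The cyclopropyl member has a cyclopropyl group there, and the hydrogen member has a hydrogen. That puts it directly on a reacting atom, one end of the breaking C6-C3 bond. The other bridgehead, C2, carries a hydrogen in both members. The alkyne product is identical for the two. The cyclopropyl member gives a furan with the cyclopropyl group on C6, next to the oxygen, and the hydrogen member gives furan itself.

Two barriers that lie 1.0 kcal/mol or less apart count as too close to call; both members' barriers are counted from the reactant at its lowest located minimum; both kinds of energy rest on the geometries computed at B3LYP-D3(BJ)/def2-SVP, and the harmonic frequencies are computed there too; the numbers compared are barriers at B3LYP-D3(BJ)/def2-SVP in the gas phase; a free energy here means 298.15 K and an ideal gas at 1 atm for every molecule.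

In electronic energy one finds a barrier of 31.1 kcal/mol for the cyclopropyl member and of 32.3 kcal/mol for the hydrogen member: the two lie 1.2 kcal/mol apart, and the cyclopropyl member has the lower barrier.

In free energy the barrier is 28.1 kcal/mol for the cyclopropyl member and 29.6 kcal/mol for the hydrogen member: the cyclopropyl member has the lower barrier, by 1.5 kcal/mol.

With the change of the kind of energy the cyclopropyl member's barrier moves by -3.0 kcal/mol and the hydrogen member's by -2.7 kcal/mol; taken as the hydrogen member's barrier less the cyclopropyl member's, the gap is +1.2 kcal/mol in electronic energy and +1.5 kcal/mol in free energy, a move of 0.3 kcal/mol.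

Among 202 counted pairs that 157 reactions of the class form, the median size of a barrier's move is 3.7 kcal/mol, that of a gap's move 0.2 kcal/mol; 0.5 kcal/mol or less is the move of eight gaps in ten; among the 95 pairs with a called gap in electronic energy the order is the same in free energy for 82, the other way round for none and too close to call for 13; this pair is one of those counted.

When a further pair of the class is taken up, the estimate of the gap in free energy is the gap in electronic energy, to within 0.5 kcal/mol in eight cases of ten; a single barrier is another matter: its median move, 3.7 kcal/mol, is at least twice the gap's, 0.2 kcal/mol; what is counted is what the change of the kind of energy does to a pair's gap, not the error of the harmonic treatment.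

For this pair the gap's move is 0.3 kcal/mol: within the 0.5 kcal/mol that covers eight cases of ten; the cyclopropyl member has the lower barrier in electronic energy and in free energy alike: the order holds.

How often such an estimate holds was counted on some computed cases of the class; for further cases it may hold less often.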